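`C=[C:5]=[C:8](C)[CH:3](C)[CH:7]=O`

Four reacting atoms form the ring at the saddle point of this step, and they are C5, C8, C3 and C7 in `C=[C:5]=[C:8](C)[CH:3](C)[CH:7]=O>>C=[C:5]([CH:7]=O)/[C:8](C)=[CH:3]\C`. On the left side, C7 is the aldehyde carbon, with its oxygen and its hydrogen, and it hangs on C3. C3 also carries a methyl group and a hydrogen, and a single bond joins it to C8. C8 carries another methyl group and a double bond to C5, and C5 has one more double bond to the terminal methylene carbon. On the right side the aldehyde carbon stands on C5, and C3 keeps its methyl group and its hydrogen. So the formyl group has moved from C3 to C5, across C8. C5-C7 forms as a new bond. C7-C3 breaks. C8-C3 rises to a double bond, and C5-C8 drops to a single bond. The double bond from C5 to the methylene end is there on both sides.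

Anyone planning around this step wants a height for the barrier, and some idea of how much that height hangs on the method chosen. The saddle point and the minima on both sides were optimised at B3LYP-D3(BJ)/def2-SVP, and every other level here is a single-point energy on those structures. How high is the barrier at that level? What happens to the number at each of the other levels? And where does the product end of the path lie against the reactant end? Unless something else is named, an energy here is an electronic energy at B3LYP-D3(BJ)/def2-SVP in the gas phase, and a barrier is counted from the minimum at the reactant end of the path.

Now the shifts, one after another. In electronic energy in the gas phase, the change from B3LYP-D3(BJ)/def2-SVP to B3LYP/def2-SVP//B3LYP-D3(BJ)/def2-SVP moves the barrier, counted from the minimum at the reactant end of the path, by 0.1 kcal/mol, which counts as about the same. The remaining two levels share a basis set of their own, and each has its own functional. In electronic energy in the gas phase, the change from B3LYP-D3(BJ)/def2-SVP to M06-2X/def2-TZVP//B3LYP-D3(BJ)/def2-SVP moves the barrier, counted from the minimum at the reactant end of the path, by 0.3 kcal/mol, which counts as about the same. In electronic energy in the gas phase, the change from B3LYP-D3(BJ)/def2-SVP to ωB97M-V/def2-TZVP//B3LYP-D3(BJ)/def2-SVP raises the barrier, counted from the minimum at the reactant end of the path, by 1.3 kcal/mol.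

Now the barriers themselves, in that order. This shift of the formyl group has a barrier of 52.8 kcal/mol in electronic energy above the minimum at the reactant end of the path at B3LYP-D3(BJ)/def2-SVP in the gas phase. Next stands a barrier of 52.8 kcal/mol in electronic energy above the minimum at the reactant end of the path at B3LYP/def2-SVP//B3LYP-D3(BJ)/def2-SVP in the gas phase. Then comes a barrier of 53.1 kcal/mol in electronic energy above the minimum at the reactant end of the path at M06-2X/def2-TZVP//B3LYP-D3(BJ)/def2-SVP in the gas phase. The row ends with a barrier of 54.1 kcal/mol in electronic energy above the minimum at the reactant end of the path at ωB97M-V/def2-TZVP//B3LYP-D3(BJ)/def2-SVP in the gas phase.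

The two ends of the path remain. The calculation assigns the step a -14.8 kcal/mol reaction energy in electronic energy between the minima at the two ends of the path at B3LYP-D3(BJ)/def2-SVP in the gas phase. Next stands a -14.4 kcal/mol reaction energy in electronic energy between the minima at the two ends of the path at B3LYP/def2-SVP//B3LYP-D3(BJ)/def2-SVP in the gas phase. Then comes a -12.5 kcal/mol reaction energy in electronic energy between the minima at the two ends of the path at M06-2X/def2-TZVP//B3LYP-D3(BJ)/def2-SVP in the gas phase. The row ends with a -12.9 kcal/mol reaction energy in electronic energy between the minima at the two ends of the path at ωB97M-V/def2-TZVP//B3LYP-D3(BJ)/def2-SVP in the gas phase.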